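How high is the barrier of this step, and from where is that number counted?

Start with the drawing: `COC(=O)[C:1](C)=[N+:2]=[N-:4].CCOC[C:3]#[CH:7]>>CCOC[C:3]1=[CH:7][C@:1](C)(C(=O)OC)[N:2]=[N:4]1`. C1 carries a methyl group and a methyl ester group, and it is bonded to N2, which is bonded to N4. C3 carries an ethoxymethyl group, and C7, at the other end of the triple bond, carries a hydrogen. Two new bonds form, C1-C7 and N4-C3, and they close a ring of five atoms. C1-N2 drops to a single bond, and C3-C7 drops to a double bond. As drawn, from left to right, this step is a 1,3-dipolar cycloaddition of a diazo compound to an alkyne.

A forecaster reasoned that the ester group on C1 would make the diazo compound a poorer nucleophile. The alkoxymethyl group on C3 was thought to do little to activate the triple bond. It reasoned that the pairing would be only weakly polarized and that the barrier would not be low. The forecaster expected the trade of pi bonds for new sigma bonds to release a great deal of energy. It reasoned that the new quaternary centre at C1 and the ester's lost conjugation would temper that release.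

One convention comes before any number: unless the sentence names something else, read every energy as electronic energy at ωB97M-V/def2-TZVP on geometries from B3LYP-D3(BJ)/def2-SVP in the gas phase and every barrier as measured from the separated molecules. The calculation places this step at a barrier of 17.5 kcal/mol at ωB97M-V/def2-TZVP//B3LYP-D3(BJ)/def2-SVP in the gas phase, in electronic energy, above the separated molecules. The blind forecast of 18.0 kcal/mol for the barrier in electronic energy above the separated molecules at ωB97M-V/def2-TZVP//B3LYP-D3(BJ)/def2-SVP in the gas phase came out 0.5 kcal/mol too high, which counts as a hit.

Now the starting point of the count. Counted another way, the saddle point stands at a barrier of 20.3 kcal/mol at ωB97M-V/def2-TZVP//B3LYP-D3(BJ)/def2-SVP in the gas phase, in electronic energy, above the complex of the two partners. So one saddle point carries two correct numbers, each with its own zero. The gap between the two zeros comes next: counted from the complex of the two partners the barrier in electronic energy at B3LYP-D3(BJ)/def2-SVP in the gas phase is 5.6 kcal/mol higher than counted from the separated molecules. One caution: in a basis of this size each partner borrows the other's basis functions once the two are close, which lowers the complex and the transition state by a few kcal/mol against the separated molecules (basis-set superposition).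

Now keep the geometries and change the method. With the saddle point and the minima on both sides kept as optimised at B3LYP-D3(BJ)/def2-SVP, the barrier in electronic energy above the separated molecules in the gas phase comes to 13.5 kcal/mol at B3LYP-D3(BJ)/def2-SVP, 16.6 kcal/mol at B3LYP-D3(BJ)/def2-TZVP, 12.9 kcal/mol at PBE0-D3(BJ)/def2-SVP, 16.7 kcal/mol at ωB97X-D/def2-SVP and 17.5 kcal/mol at ωB97M-V/def2-TZVP. A change of basis set alone is one case: from B3LYP-D3(BJ)/def2-SVP to B3LYP-D3(BJ)/def2-TZVP//B3LYP-D3(BJ)/def2-SVP the barrier, counted from the separated molecules, rises by 3.1 kcal/mol; both barriers are in electronic energy in the gas phase. A change of functional is another: from B3LYP-D3(BJ)/def2-SVP to PBE0-D3(BJ)/def2-SVP//B3LYP-D3(BJ)/def2-SVP the barrier, counted from the separated molecules, moves by 0.6 kcal/mol: the two values count as about the same; both barriers are in electronic energy in the gas phase. A third functional gives its own shift: from B3LYP-D3(BJ)/def2-SVP to ωB97X-D/def2-SVP//B3LYP-D3(BJ)/def2-SVP the barrier, counted from the separated molecules, rises by 3.2 kcal/mol; both barriers are in electronic energy in the gas phase.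

Solvent comes last, as four continuum treatments of two solvents. For acetonitrile, the barrier, counted from the separated molecules, rises by 1.4 kcal/mol on the way from the gas phase into a conductor-like polarizable continuum model of acetonitrile, at B3LYP-D3(BJ)/def2-SVP, in electronic energy; the barrier, counted from the separated molecules, moves by 0.4 kcal/mol on the way from the gas phase into the SMD (solvation model based on density) continuum model of acetonitrile, at B3LYP-D3(BJ)/def2-SVP, in electronic energy: the two values count as about the same. For toluene, the barrier, counted from the separated molecules, moves by 0.8 kcal/mol on the way from the gas phase into a conductor-like polarizable continuum model of toluene, at B3LYP-D3(BJ)/def2-SVP, in electronic energy: the two values count as about the same; the barrier, counted from the separated molecules, moves by 0.2 kcal/mol on the way from the gas phase into the SMD (solvation model based on density) continuum model of toluene, at B3LYP-D3(BJ)/def2-SVP, in electronic energy: the two values count as about the same.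

That leaves the question of where the step leads. The step shows a -49.4 kcal/mol reaction energy at ωB97M-V/def2-TZVP//B3LYP-D3(BJ)/def2-SVP in the gas phase, in electronic energy, between the separate, relaxed molecules of the two sides. The path carries a -46.6 kcal/mol reaction energy at ωB97M-V/def2-TZVP//B3LYP-D3(BJ)/def2-SVP in the gas phase, in electronic energy, between the minima at the two ends of the path. Its companion is a -41.7 kcal/mol reaction energy at B3LYP-D3(BJ)/def2-SVP in the gas phase, in electronic energy, between the minima at the two ends of the path. The blind forecast of -43.0 kcal/mol for the reaction energy in electronic energy between the separate, relaxed molecules of the two sides at ωB97M-V/def2-TZVP//B3LYP-D3(BJ)/def2-SVP in the gas phase came out 6.4 kcal/mol too high.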